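I start with the ring of six reacting atoms at the saddle point of `CCC[C@@H:6]([CH2:8]C)[O:3][C:9](SC)=[S:5]>>CCC/[CH:6]=[CH:8]\C.CS[C:9](=[O:3])[SH:5]`. The ring runs H8, C8, C6, O3, C9, S5. The step drawn here, read from left to right, is a Chugaev elimination.

Now I read the structures. H8 sits on C8 in the reactant and on S5 in the product `CS[C:9](=[O:3])[SH:5]`. H8-S5 forms. H8-C8 breaks. C6-O3 breaks as well. C8-C6 rises to a double bond, and that gives `C/C=C\CCC`. O3-C9 rises to a double bond. C9-S5 drops to a single bond.

The saddle point and the minima on both sides were optimised at B3LYP-D3(BJ)/def2-SVP in gas phase. Every other level here is a single point on those geometries. That leaves me three questions. How high is the barrier at each level? What is the reaction energy at each level? How far does each barrier stand from the one at the geometry's own level? I take one level at a time.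

Unless something else is named, an energy here is an electronic energy at B3LYP-D3(BJ)/def2-SVP in the gas phase and a barrier is counted from the reactant at its lowest located minimum.

I begin with the geometry's own level. The calculation gives a 35.2 kcal/mol barrier at B3LYP-D3(BJ)/def2-SVP in the gas phase, in electronic energy, above the reactant at its lowest located minimum. For the two sides of the step it has a reaction energy of 16.0 kcal/mol at B3LYP-D3(BJ)/def2-SVP in the gas phase, in electronic energy, between the separate, relaxed molecules of the two sides.

Next comes B3LYP/6-31G(d). On those geometries the step shows a 36.7 kcal/mol barrier at B3LYP/6-31G(d)//B3LYP-D3(BJ)/def2-SVP in the gas phase, in electronic energy, above the reactant at its lowest located minimum. The two sides stand at a reaction energy of 13.4 kcal/mol at B3LYP/6-31G(d)//B3LYP-D3(BJ)/def2-SVP in the gas phase, in electronic energy, between the separate, relaxed molecules of the two sides. With B3LYP-D3(BJ)/def2-SVP as the reference, B3LYP/6-31G(d)//B3LYP-D3(BJ)/def2-SVP gives a barrier, counted from the reactant at its lowest located minimum, that is 1.5 kcal/mol higher, in electronic energy in the gas phase.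

I move to another functional, ωB97X-D/6-311+G(d,p). Here the step has a 38.8 kcal/mol barrier at ωB97X-D/6-311+G(d,p)//B3LYP-D3(BJ)/def2-SVP in the gas phase, in electronic energy, above the reactant at its lowest located minimum. It also has a reaction energy of 14.1 kcal/mol at ωB97X-D/6-311+G(d,p)//B3LYP-D3(BJ)/def2-SVP in the gas phase, in electronic energy, between the separate, relaxed molecules of the two sides. With B3LYP-D3(BJ)/def2-SVP as the reference, ωB97X-D/6-311+G(d,p)//B3LYP-D3(BJ)/def2-SVP gives a barrier, counted from the reactant at its lowest located minimum, that is 3.6 kcal/mol higher, in electronic energy in the gas phase.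

Now I keep that functional and change the basis set, which gives ωB97X-D/def2-TZVP. The step now carries a 40.0 kcal/mol barrier at ωB97X-D/def2-TZVP//B3LYP-D3(BJ)/def2-SVP in the gas phase, in electronic energy, above the reactant at its lowest located minimum. Its two sides stand at a reaction energy of 13.0 kcal/mol at ωB97X-D/def2-TZVP//B3LYP-D3(BJ)/def2-SVP in the gas phase, in electronic energy, between the separate, relaxed molecules of the two sides. With B3LYP-D3(BJ)/def2-SVP as the reference, ωB97X-D/def2-TZVP//B3LYP-D3(BJ)/def2-SVP gives a barrier, counted from the reactant at its lowest located minimum, that is 4.8 kcal/mol higher, in electronic energy in the gas phase.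

One level remains, a further functional on that basis set: M06-2X/def2-TZVP. On the same geometries the step comes out with a 42.6 kcal/mol barrier at M06-2X/def2-TZVP//B3LYP-D3(BJ)/def2-SVP in the gas phase, in electronic energy, above the reactant at its lowest located minimum. For the two sides I get a reaction energy of 15.1 kcal/mol at M06-2X/def2-TZVP//B3LYP-D3(BJ)/def2-SVP in the gas phase, in electronic energy, between the separate, relaxed molecules of the two sides. With B3LYP-D3(BJ)/def2-SVP as the reference, M06-2X/def2-TZVP//B3LYP-D3(BJ)/def2-SVP gives a barrier, counted from the reactant at its lowest located minimum, that is 7.4 kcal/mol higher, in electronic energy in the gas phase.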